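Student: People quote several numbers for the barrier of one saddle point, so which one is the barrier of this step?

Tutor: In `COC(=O)[C:4]1=[CH:7][C@H:1]2C[C@@H](C(F)(F)F)[C@@H:9]1[O:5][C:3]2=O>>COC(=O)[C:4]1=[CH:9][C@H](C(F)(F)F)C[CH:1]=[CH:7]1.O=[C:3]=[O:5]` the bonds that have to break are C1-C3 and C9-O5, and the drawing joins no two atoms that start out unbonded. The O5-C3 bond rises to a double bond, and C3 leaves with O5 as carbon dioxide. C1-C7 and C4-C9 each rise to a double bond, and C7-C4 drops to a single bond. What remains is a ring of six carbons carrying the ester group and the trifluoromethyl group.

As drawn, from left to right, this step is a retro-Diels-Alder loss of carbon dioxide from the bicyclic adduct of a 2-pyrone and an alkene.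

Now to your question. How high does the saddle point stand, in which kind of energy do we count, and from which starting point? Each choice gives a figure that is correct for what it counts, so we begin by fixing one reference.

Unless something else is named, an energy here is an electronic energy at ωB97M-V/def2-TZVP on geometries from B3LYP-D3(BJ)/def2-SVP in the gas phase, and a barrier is counted from the reactant at its lowest located minimum. On that footing the step has a 39.4 kcal/mol barrier in electronic energy above the reactant at its lowest located minimum at ωB97M-V/def2-TZVP//B3LYP-D3(BJ)/def2-SVP in the gas phase.

Let us go through the kinds of energy one at a time, starting from this bare electronic energy. Bring in zero-point energy and the step shows a 36.8 kcal/mol barrier in electronic energy with zero-point energy above the reactant at its lowest located minimum at ωB97M-V/def2-TZVP//B3LYP-D3(BJ)/def2-SVP in the gas phase. Next on the ladder is enthalpy, where the step has a 37.2 kcal/mol barrier in enthalpy above the reactant at its lowest located minimum at ωB97M-V/def2-TZVP//B3LYP-D3(BJ)/def2-SVP in the gas phase. Free energy is the next rung, and there the calculation reports a 36.2 kcal/mol barrier in free energy (harmonic, 1 atm) above the reactant at its lowest located minimum at ωB97M-V/def2-TZVP//B3LYP-D3(BJ)/def2-SVP in the gas phase.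

The treatment of low modes after Grimme gives each vibration an entropy between that of a harmonic oscillator and that of a free rotor, closer to the rotor the softer the vibration, and it leaves zero-point energy and enthalpy harmonic. With that treatment the step has a 36.3 kcal/mol barrier in free energy (low modes after Grimme, 1 atm) above the reactant at its lowest located minimum at ωB97M-V/def2-TZVP//B3LYP-D3(BJ)/def2-SVP in the gas phase.

Turning to the standard state, the harmonic count gives a 36.2 kcal/mol barrier in free energy (harmonic, 1 M) above the reactant at its lowest located minimum at ωB97M-V/def2-TZVP//B3LYP-D3(BJ)/def2-SVP in the gas phase, and the count with Grimme's low modes gives a 36.3 kcal/mol barrier in free energy (low modes after Grimme, 1 M) above the reactant at its lowest located minimum at ωB97M-V/def2-TZVP//B3LYP-D3(BJ)/def2-SVP in the gas phase.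

From where is the count made? Every figure so far starts from the reactant at its lowest located minimum. The minimum at the reactant end of the path is a starting point of its own, and from it the step has a 39.3 kcal/mol barrier in electronic energy above the minimum at the reactant end of the path at ωB97M-V/def2-TZVP//B3LYP-D3(BJ)/def2-SVP in the gas phase.

And where does the step lead? The products are `COC(=O)C1=C[C@H](C(F)(F)F)CC=C1` and `O=C=O`.

The step has a reaction energy of -5.8 kcal/mol in electronic energy between the minima at the two ends of the path at ωB97M-V/def2-TZVP//B3LYP-D3(BJ)/def2-SVP in the gas phase.

Its path also shows a reaction energy of -7.9 kcal/mol in electronic energy between the minima at the two ends of the path at B3LYP-D3(BJ)/def2-SVP in the gas phase.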